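A: Start with the bonds. In `[H]/N=[C:7](/[N:3]=C)[N:1](O)[C:5](=C)C` the propenyl carbon C5 hangs on N1, the nitrogen that also carries the hydroxyl group. N1-C5 breaks and C5-N3 forms. The carbon group moves from one nitrogen of the guanidine carbon C7 to another.

B: And what does N3 look like in `[H]/N=[C:7]([N:3]([CH2-])[C:5](=C)C)\[N:1]=[O+]\[H]`?

A: N3 began as an imine nitrogen bound to C7 and doubly bound to a methylene end. In the drawn product it holds three single bonds: to C7, to C5 and to a methylene carbon with a formal negative charge.

B: Then N1 is left with what?

A: With C7 and oxygen. The drawing gives N1 a double bond to an oxygen that keeps its hydrogen and carries the formal positive charge. The product is drawn with separated charges, the reactant with none.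

B: The migrating carbon passes across C7. How high is the saddle point for that, and how does the number depend on the level at which it is evaluated?

A: The convention comes before any energy: the level is B3LYP-D3(BJ)/def2-SVP in the gas phase and the energies are given in electronic energy, unless something else is named; a barrier is counted from the minimum at the reactant end of the path. The saddle point and the minima on both sides were optimised there, and the other levels are single points on those geometries.

B: Then the barriers, level by level.

A: For this shift of C5, the barrier in electronic energy above the minimum at the reactant end of the path in the gas phase, always with the saddle point and the minima on both sides as optimised at B3LYP-D3(BJ)/def2-SVP, comes to 58.3 kcal/mol at B3LYP-D3(BJ)/def2-SVP, 58.3 kcal/mol at B3LYP/def2-SVP, 61.0 kcal/mol at M06-2X/def2-TZVP and 59.9 kcal/mol at ωB97M-V/def2-TZVP.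

B: And the energy of the charge-separated product against the reactant?

A: The geometry's own level yields a reaction energy of 25.4 kcal/mol in electronic energy between the minima at the two ends of the path at B3LYP-D3(BJ)/def2-SVP in the gas phase. Leaving out the dispersion term we have a reaction energy of 25.8 kcal/mol in electronic energy between the minima at the two ends of the path at B3LYP/def2-SVP//B3LYP-D3(BJ)/def2-SVP in the gas phase. Next in the list stands a reaction energy of 25.2 kcal/mol in electronic energy between the minima at the two ends of the path at M06-2X/def2-TZVP//B3LYP-D3(BJ)/def2-SVP in the gas phase. The last level returns a reaction energy of 25.4 kcal/mol in electronic energy between the minima at the two ends of the path at ωB97M-V/def2-TZVP//B3LYP-D3(BJ)/def2-SVP in the gas phase.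

B: Now the shifts of the barrier against the geometry's own level, same order.

A: To begin, going from B3LYP-D3(BJ)/def2-SVP to B3LYP/def2-SVP//B3LYP-D3(BJ)/def2-SVP, in electronic energy in the gas phase, moves the barrier, counted from the minimum at the reactant end of the path, by 0.1 kcal/mol, which counts as about the same. Next, going from B3LYP-D3(BJ)/def2-SVP to M06-2X/def2-TZVP//B3LYP-D3(BJ)/def2-SVP, in electronic energy in the gas phase, raises the barrier, counted from the minimum at the reactant end of the path, by 2.8 kcal/mol. Finally, going from B3LYP-D3(BJ)/def2-SVP to ωB97M-V/def2-TZVP//B3LYP-D3(BJ)/def2-SVP, in electronic energy in the gas phase, raises the barrier, counted from the minimum at the reactant end of the path, by 1.7 kcal/mol.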